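`CCC[C:8](=[CH2:5])[CH2:4][O:9][C:7](OC)=[S:1]>>CCC[C:8]([CH2:5][S:1][C:7](OC)=[O:9])=[CH2:4]`

`CO[C:7]([O:9][CH2:4][C:8](c1ccccc1)=[CH2:5])=[S:1]>>CO[C:7](=[O:9])[S:1][CH2:5][C:8](c1ccccc1)=[CH2:4]`

As drawn, from left to right, either reaction is a [3,3] rearrangement of an O-allylic thiono compound to the S-allylic thiolo compound, drawn as one step.

Swap one group and you go from one structure to the other: C8 carries a propyl chain in the propyl member and a phenyl ring in the phenyl member. The rest of the two molecules is the same. Each reactant has a methoxy group on C7, with S1 double-bonded to C7 and O9 single-bonded to it. O9 is bonded to the methylene carbon C4, C4 is bonded to C8, and C8 is double-bonded to the methylene end C5. In the reaction, S1-C5 forms and O9-C4 breaks. C7-O9 rises to a double bond and S1-C7 drops to a single bond; on the carbon side, C4-C8 rises to a double bond and C8-C5 drops to a single bond. S1, C7, O9, C4, C8 and C5 make up the ring of six reacting atoms. The changed group sits on C8, next to C4 and next to C5; C8 itself neither makes nor breaks a bond as drawn. Each product has S1 on C5, O9 double-bonded to C7, and C4 as the new methylene end, with the propyl chain or the phenyl ring still on C8.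

At 1.0 kcal/mol or less a gap counts as too close to call; every barrier below is an electronic energy in the gas phase; both members' barriers are counted from the reactant at its lowest located minimum; each structure is the one optimised at B3LYP-D3(BJ)/def2-SVP, whatever the level of its energy.

For the propyl member the barrier at B3LYP-D3(BJ)/def2-SVP is 26.8 kcal/mol, for the phenyl member it is 23.7 kcal/mol: the phenyl member has the lower barrier, by 3.1 kcal/mol.

The propyl member's barrier stands at 32.2 kcal/mol and the phenyl member's at 29.3 kcal/mol at ωB97M-V/def2-TZVP: the two lie 2.9 kcal/mol apart, and the phenyl member has the lower barrier.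

Between B3LYP-D3(BJ)/def2-SVP and ωB97M-V/def2-TZVP the two barriers move by +5.4 kcal/mol (the propyl member) and +5.6 kcal/mol (the phenyl member): the gap (the phenyl member's barrier less the propyl member's) goes from -3.1 kcal/mol to -2.9 kcal/mol and so moves by 0.2 kcal/mol.

With 143 pairs of 121 reactions of this class counted, a single barrier moves by a median of 5.1 kcal/mol, the gap of a pair by a median of 0.4 kcal/mol, signs left aside; eight of ten gaps stay within 0.8 kcal/mol; among the 79 pairs with a called gap at B3LYP-D3(BJ)/def2-SVP the order is the same at ωB97M-V/def2-TZVP for 68, the other way round for none and too close to call for 11; the count takes in this pair too.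

Should a further pair of this class come up, the gap at ωB97M-V/def2-TZVP is usually found within 0.8 kcal/mol of the gap at B3LYP-D3(BJ)/def2-SVP; against a gap's 0.4 kcal/mol, a barrier's own median move is 5.1 kcal/mol: twice as much or more; the 0.8 kcal/mol comes from the spread of the gaps' moves and says nothing of the error of either level.

Here the gap moves by 0.2 kcal/mol, which is within the allowance of 0.8 kcal/mol; and the order stands: the lower barrier is the phenyl member's at B3LYP-D3(BJ)/def2-SVP and at ωB97M-V/def2-TZVP.

How often such an estimate holds was counted on some computed cases of the class; for further cases it may hold less often.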